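`O=[c:5]1[o:7][c:9](-c2cccc(-c3ccccc3)c2)[n:1][s:6]1`

Start with what sits where on the drawing. The starting material is a five-membered ring that carries a carbonyl group and a biphenyl group. C5 is the carbonyl carbon, and its ring neighbours are O7 and S6. C9 carries the biphenyl group, and its ring neighbours are O7 and N1. N1 is joined to S6. The reaction as drawn is `O=[c:5]1[o:7][c:9](-c2cccc(-c3ccccc3)c2)[n:1][s:6]1>>O=[C:5]=[O:7].c1ccc(-c2cccc([C:9]#[N+:1][S-:6])c2)cc1`. As drawn, from left to right, this step is a loss of carbon dioxide from a 1,3,4-oxathiazol-2-one to a nitrile sulfide. Two bonds break, C9-O7 and S6-C5. C5 goes off with O7 and the carbonyl oxygen as carbon dioxide, and C9, N1 and S6 stay on the biphenyl group as a chain. In the drawn product C9 and N1 share a triple bond.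

From these structures the forecaster reasoned that S6-C5 would be the weaker of the two bonds. Stretching it should let S6 take on thiolate-like character, and that character would suit the product dipole. Stretching C9-O7 should cost more early on, since it would push C9 toward nitrilium character. The forecaster concluded that S6-C5 would change first and that C9-O7 would follow, all in one stage with no intermediate. It reasoned that bond breaking would dominate, so the transition state should lie near the middle of the path. The forecaster argued that the nitrile sulfide would be a high-energy dipole, and that this would decide how high the barrier should come.

Now for the calculation. Unless something else is named, an energy here is an electronic energy at B3LYP-D3(BJ)/def2-SVP in the gas phase, and a barrier is counted from the minimum at the reactant end of the path. Bond orders are Wiberg bond orders in the IAO basis. Where does the transition state lie on the path? The transition state comes at 48% of the stretch of the path in which the bonds change. The two bonds to watch there are C9-O7 and S6-C5, and at 48% of the stretch of the path in which the bonds change the electronic energy at B3LYP-D3(BJ)/def2-SVP in the gas phase is 33.6 kcal/mol above the minimum at the reactant end of the path, with C9-O7 at 2.05 Å (bond order 0.27), S6-C5 at 2.19 Å (0.53).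

How high is that climb? The calculation gives a barrier in electronic energy above the minimum at the reactant end of the path at B3LYP-D3(BJ)/def2-SVP in the gas phase that comes to 33.6 kcal/mol. Beside it stands a barrier in electronic energy above the minimum at the reactant end of the path at ωB97M-V/def2-TZVP//B3LYP-D3(BJ)/def2-SVP in the gas phase that comes to 41.2 kcal/mol. Concerning the height of the climb, the blind forecast of 34.0 kcal/mol for the barrier in electronic energy above the minimum at the reactant end of the path at B3LYP-D3(BJ)/def2-SVP in the gas phase was 0.4 kcal/mol too high, which counts as a hit. The blind forecast that the transition state would be central does not hold: judged by how far the bond changes have come, the transition state is late.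

Do the two breaking bonds change at once or one after the other? C9-O7 is further along than S6-C5 at the transition state. C9-O7 is half changed at 32% of the stretch of the path in which the bonds change, while S6-C5 is half changed at 48% of that stretch. For the sequence of the two bonds, the blind forecast that S6-C5 would change before C9-O7 along the path does not hold: along the path S6-C5 lags behind C9-O7. The forecast that the path would run in one stage holds: the path runs in one stage.

On the other side of the saddle, look again at C9-O7 and S6-C5: at 98% of the stretch of the path in which the bonds change the electronic energy at B3LYP-D3(BJ)/def2-SVP in the gas phase is 18.9 kcal/mol above the minimum at the reactant end of the path, with C9-O7 at 2.49 Å (bond order 0.02), S6-C5 at 2.71 Å (0.11). The point at 98% of that stretch is not the path's end: its energy stands 10.5 kcal/mol above the minimum at the product end of the path. The step as a whole carries an 8.4 kcal/mol reaction energy in electronic energy between the minima at the two ends of the path at B3LYP-D3(BJ)/def2-SVP in the gas phase.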